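The bonds that have to be broken, and those that change their order, are labelled in the reaction `O=[S:1]1(=O)[CH2:8][CH:6]=[C:3](c2cccc(F)c2)[CH2:2]1>>O=[S:1]=O.Fc1cccc([C:3]([CH:6]=[CH2:8])=[CH2:2])c1`. The step drawn here, read from left to right, is a cheletropic loss of sulfur dioxide from a 3-sulfolene to a diene. C8-S1 and C2-S1 are the two bonds to break, both at the sulfur atom S1, and no new link between atoms forms anywhere in the step. The remaining changes lie along the carbon chain C2, C3, C6, C8. The reactant `O=[S:1]1(=O)[CH2:8][CH:6]=[C:3](c2cccc(F)c2)[CH2:2]1` is a five-membered ring made up of S1, C8, C6, C3 and C2. S1 carries two oxygen atoms, each joined to it by a double bond, and single bonds link it to the ring carbons C8 and C2. C8 and C2 are both methylene carbons. C6 and C3 are the two ends of the ring's one carbon-carbon double bond: C6 bears one hydrogen, and C3 bears the aryl substituent, a phenyl ring with a fluorine meta to the point of attachment. The two methylene carbons differ in their neighbours: C2 is bonded to the aryl-bearing C3, and C8 to the hydrogen-bearing C6. The aryl ring and its fluorine take no part in the bond changes as drawn, and no hydrogen moves between atoms. The right-hand side holds two molecules. S1 leaves with its two oxygens as sulfur dioxide `O=S=O`, bonded to no carbon. The other product, the diene `[CH2:8]=[CH:6][C:3](=[CH2:2])c1cccc(F)c1`, is an open chain: C8-C6 rises to a double bond, C3-C2 rises to a double bond, and C6-C3 drops to a single bond, with C2 and C8 now terminal methylene ends. On geometries from B3LYP-D3(BJ)/def2-SVP throughout: electronic energies in the gas phase, with barriers from the reactant at its lowest located minimum. Between B3LYP-D3(BJ)/def2-SVP and ωB97M-V/def2-TZVP this step's barrier moves by +14.0 kcal/mol: from 19.9 kcal/mol to 33.9 kcal/mol. Its class, 477 steps computed alike, has a median of +14.2 kcal/mol for that change, with eight of ten from +13.2 kcal/mol to +15.4 kcal/mol: this step lies inside that span. What to allow for on a next step of this class computed alike: 1.2 kcal/mol around the barrier at B3LYP-D3(BJ)/def2-SVP with the class's median added, as in eight of ten or more of these steps. On this step itself 19.9 kcal/mol with the median added gives 34.1 kcal/mol, 0.2 kcal/mol from the 33.9 kcal/mol at ωB97M-V/def2-TZVP: within that allowance.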